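Start at the reactant end of the path, and take on trust only what is drawn. The reaction as drawn is `CC[N-:9]/[N+:1](C)=[N:8]/C.N#CC[C:6]#[CH:5]>>CC[N:9]1[N:1](C)[N:8](C)[C:6](CC#N)=[CH:5]1`. As drawn, from left to right, this step is a 1,3-dipolar cycloaddition of an azimine to an alkyne.

On the left stands `CC[N-:9]/[N+:1](C)=[N:8]/C`, a chain of three nitrogens. N9 carries the ethyl group and a formal negative charge, N1 carries a methyl group and a formal positive charge, and N8 carries the other methyl group and is double-bonded to N1. Beside it stands `[CH:5]#[C:6]CC#N`. C5 is the terminal alkyne carbon with its hydrogen, and C6 carries the cyanomethyl group, whose cyano group is drawn alike on both sides.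

The drawing demands two new bonds, N8-C6 and N9-C5. In `CC[N:9]1[CH:5]=[C:6](CC#N)[N:8](C)[N:1]1C` a ring of five atoms closes; read round it, the atoms are N9, N1, N8, C6 and C5. N8-N1 drops to a single bond, and C6-C5 is drawn as a double bond in the ring. Both formal charges are gone from the drawn product, C5 keeps its hydrogen, and each nitrogen keeps its alkyl group.

For energies, the drawing must give way to the calculation. What follows is electronic energy at B3LYP-D3(BJ)/def2-SVP in the gas phase, with each barrier counted from the complex of the two partners, wherever nothing else is named. Throughout, by bond order is meant the Wiberg bond order in the IAO basis.

How far apart do N8 and C6 stand on the climb, how far N9 and C5, and at what energy? The point at 24% of the stretch of the path in which the bonds change has an electronic energy at B3LYP-D3(BJ)/def2-SVP in the gas phase of 16.0 kcal/mol above the complex of the two partners, with 2.39 Å for N8-C6 (bond order 0.15), 2.32 Å for N9-C5 (0.16).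

Where does the transition state of N8-C6 and N9-C5 lie? The transition state lies at 43% of the stretch of the path in which the bonds change.

And the barrier to forming N8-C6 and N9-C5, how high is it? The calculation gives a 19.6 kcal/mol barrier at B3LYP-D3(BJ)/def2-SVP in the gas phase, in electronic energy, above the complex of the two partners. Beside it stands a 21.7 kcal/mol barrier at ωB97M-V/def2-TZVP//B3LYP-D3(BJ)/def2-SVP in the gas phase, in electronic energy, above the complex of the two partners.

Judged by N8-C6 and N9-C5 themselves, how far has the transition state come? Early or late is judged here by the bond orders: on average the two forming bonds have come 33% of their way at the transition state (early under 40%, late over 60%), which makes it early; the place on the way, in per cent of the stretch, is a second measure. Along the path the bonds change in one stage.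

And N8-C6 and N9-C5 on the descent: what lengths, what bond orders, what energy? The point at 74% of the stretch of the path in which the bonds change has an electronic energy at B3LYP-D3(BJ)/def2-SVP in the gas phase of 0.1 kcal/mol above the complex of the two partners, with 1.82 Å for N8-C6 (bond order 0.77), 1.74 Å for N9-C5 (0.81).

From the point at 74% of that stretch the energy has 43.4 kcal/mol yet to fall to the minimum at the product end of the path. The step has a -43.3 kcal/mol reaction energy at B3LYP-D3(BJ)/def2-SVP in the gas phase, in electronic energy, between the minima at the two ends of the path.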